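Which bonds have to be made and which broken, going from left to right across `C[C:1](C)=[N+:6]=[N-:3].COC(=O)[C:9]#[N:7]>>COC(=O)[C:9]1=[N:7][N:3]=[N:6][C:1]1(C)C`? The step drawn here, read from left to right, is a 1,3-dipolar cycloaddition of a diazo compound to a nitrile.

C1-C9 and N3-N7 are the two bonds that form. Neither exists in the reactants: C1 and N3 belong to the diazo compound, C9 and N7 to the nitrile. No bond is drawn as breaking outright. Two drawn bonds change their order instead: C1-N6 drops to a single bond, and C9-N7 drops to a double bond. N6-N3 is drawn as a double bond on both sides of the arrow.

What does each molecule bring to these atoms? In the diazo compound, the chain runs C1, N6, N3, with a double bond drawn at each link. N6 bears the formal positive charge and N3 the formal negative charge. C1 carries two methyl groups and no hydrogen.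

And the nitrile? C9 and N7 share a triple bond. C9 carries a methyl ester group, attached through its carbonyl carbon, and N7 is terminal, bonded to C9 alone.

What is new in the product? A five-membered ring of C1, C9, N7, N3 and N6, closed by the two new bonds and drawn with no formal charges. C1 now has four single bonds, two of them to its methyl groups, and C9 bears the ester group beside its double bond to N7.

On geometries from B3LYP-D3(BJ)/def2-SVP throughout: electronic energies in the gas phase, with barriers from the separated molecules. This step's barrier is 6.2 kcal/mol at B3LYP-D3(BJ)/def2-SVP and 9.2 kcal/mol at ωB97M-V/def2-TZVP: it moves by +3.0 kcal/mol. That move has a median of +3.5 kcal/mol in its class (44 steps computed alike) and runs from +2.9 kcal/mol to +6.3 kcal/mol in eight of ten: this step lies inside that span. A next step of this class computed alike: its barrier at B3LYP-D3(BJ)/def2-SVP plus the class's median, give or take 2.8 kcal/mol, is what to expect at ωB97M-V/def2-TZVP: it held in eight of ten or more of these steps. This step's own sum, 9.7 kcal/mol, misses its barrier at ωB97M-V/def2-TZVP by 0.5 kcal/mol: within the allowance; with nothing added the two barriers lie 3.0 kcal/mol apart; this step is one of the 44 steps counted.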